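What happens in `CO[C@@H:1]1[C:9](=O)[CH:5]=[C:7]1c1ccc(Cl)cc1>>CO/[CH:1]=[C:7](/c1ccc(Cl)cc1)[CH:5]=[C:9]=O`, and how high is the barrier?

Let us begin with what stands on each ring atom in the drawing on the left. Four carbons make up the ring: C1, C9, C5 and C7. C1 carries a methoxy group and one hydrogen, and it is the stereocentre of the molecule. Beside it stands C9, the carbonyl carbon, whose only partner outside the ring is its oxygen. C5 carries one hydrogen. C7 carries the para-chlorophenyl group and is joined back to C1, which closes the ring. The one double bond inside the four-membered ring is C5-C7, so the molecule is a cyclobutenone.

Now read the right-hand side in the same patient way, atom by atom. The four-membered ring is gone. An open chain runs from the methoxy group through C1, C7 and C5 to C9, and it ends in the oxygen of C9. Nothing has been added and nothing has left: each group stays on the carbon that carried it, so the product is an isomer of the starting ring.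

Next, compare the two drawings bond by bond. C1 and C9 share no bond on the right, so C9-C1 breaks, and it is the only connection in the molecule that is lost. C7-C1 rises to a double bond, and the methoxy group now stands on an alkene carbon. C9-C5 rises to a double bond as well, so C9 carries two double bonds, one to C5 and one to oxygen: that end of the chain is a ketene. C5-C7 drops to a single bond. All four changes belong to the same step, and the height you ask about is that of its saddle point.

Energies are electronic, at B3LYP-D3(BJ)/def2-SVP; the barrier is counted from the minimum at the reactant end of the path; each number in a solvent rests on single points at the gas-phase geometries and is set against the gas phase; 0.5 kcal/mol or less counts as about the same. For this ring opening the calculation finds a barrier of 33.2 kcal/mol in the gas phase. For acetonitrile, the conductor-like model raises the barrier by 1.1 kcal/mol; SMD raises it by 1.4 kcal/mol. For toluene, the conductor-like model raises the barrier by 0.7 kcal/mol; SMD raises it by 1.0 kcal/mol. Acetonitrile and toluene leave the barrier about where the other does, 0.4 kcal/mol apart, both in the conductor-like model. Charges are IAO charges. The labelled atoms are the four ring carbons as drawn, C1 with its methoxy group, C9 of the carbonyl, C5 with its hydrogen and C7 with its para-chlorophenyl group, and at them C9-C1 breaks, C9-C5 and C7-C1 rise to double bonds and C5-C7 drops to a single bond. Signs aside, the labelled atoms bear about as much charge at the transition state as at the reactant end of the path. Take 100 steps computed alike whose labelled atoms bear about as much charge, signs aside, at the transition state: acetonitrile in the conductor-like model lowers the barrier in 51 of them, leaves it about the same in 33 and raises it in 16; this step is among the 16 with the higher barrier; in SMD acetonitrile raises this step's barrier.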